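`COc1ccccc1[C:2]1=[C:1](C(F)(F)F)[CH2:6][S:5](=O)(=O)[CH2:3]1`

C6-S5 and C3-S5 are the two bonds that have to break, no new bond joins two atoms that were apart, and C6-C1, C2-C3 and C1-C2 change their order in `COc1ccccc1[C:2]1=[C:1](C(F)(F)F)[CH2:6][S:5](=O)(=O)[CH2:3]1>>COc1ccccc1[C:2]([C:1](C(F)(F)F)=[CH2:6])=[CH2:3].O=[S:5]=O`.

The step drawn here, read from left to right, is a cheletropic loss of sulfur dioxide from a 3-sulfolene to a diene.

What is the reactant? It is a five-membered ring of C1, C2, C3, S5 and C6. S5 is the sulfur of a sulfone: it carries two oxygens, each by a double bond, and it is bonded to the two ring methylene carbons, C3 and C6. C1 and C2 share the double bond of the ring. C1 is bonded to C6, and C2 is bonded to C3.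

What sits at the reacting atoms? C1 bears a trifluoromethyl group, and C2 bears an ortho-methoxyphenyl group. C3 and C6 bear two hydrogens each. The ring is unsymmetrical as drawn: C6 stands next to the carbon with the trifluoromethyl group, and C3 stands next to the carbon with the aryl group.

What leaves? S5 departs with both its oxygens as sulfur dioxide, a small molecule of three atoms, and takes no carbon with it.

What is new in the organic product? The ring is gone, and the chain of four carbons is open. C6-C1 rises to a double bond, C2-C3 rises to a double bond, and C1-C2 drops to a single bond. C3 and C6 are now terminal methylene ends of the diene, and C1 and C2 keep their substituents.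

The geometries come from B3LYP-D3(BJ)/def2-SVP; the barriers, electronic energies in the gas phase, count from the reactant at its lowest located minimum.

+6.7 kcal/mol: by so much this step's barrier moves from B3LYP-D3(BJ)/def2-SVP, 20.9 kcal/mol, to B3LYP-D3(BJ)/def2-TZVP, 27.6 kcal/mol.

Of its class 477 steps are computed alike: for them that move has a median of +5.2 kcal/mol, and eight of ten lie between +3.7 kcal/mol and +6.3 kcal/mol: this step lies over the upper end of that span.

For a next step of this class computed alike: add the class's median to the barrier at B3LYP-D3(BJ)/def2-SVP and allow for 1.5 kcal/mol: so near the sum came to the barrier at B3LYP-D3(BJ)/def2-TZVP in eight of ten or more of these steps.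

This step's own sum, 26.1 kcal/mol, misses its barrier at B3LYP-D3(BJ)/def2-TZVP by 1.5 kcal/mol: within the allowance. B3LYP-D3(BJ)/def2-TZVP puts this step's barrier too low: on the same geometries ωB97M-V/def2-TZVP gives 35.6 kcal/mol.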